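How high is the barrier for this step, and how far does that number differ from one level of theory to another?

Start with the drawing: `C[N+:8](C)([O-:1])[CH2:2][C:3]#[C:4]c1cc(F)cc(F)c1>>C[N:8](C)[O:1][C:4](c1cc(F)cc(F)c1)=[C:3]=[CH2:2]`. On the left, N8 carries two methyl groups, the oxygen O1 and the methylene carbon C2, with a formal plus charge on N8 and a formal minus charge on O1. C2 is joined to C3, C3 is triple-bonded to C4, and C4 bears a phenyl ring with two fluorines. On the right, O1 is bonded to C4 and to N8, and both formal charges are gone. So C4-O1 forms and C2-N8 breaks. C3-C2 rises to a double bond, and C4-C3, triple on the left, is double on the right.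

The step drawn here, read from left to right, is a [2,3] shift of propargylamine N-oxides to O-allenyl hydroxylamines.

Two questions are open now. How high above the reactant does the saddle point of this step lie? And what do other levels give for those structures? Some ground rules come before any number: the level is B3LYP-D3(BJ)/def2-SVP in the gas phase, the energies are given in electronic energy and a barrier is counted from the reactant at its lowest located minimum, unless something else is named. The saddle point and the minima on both sides were optimised at B3LYP-D3(BJ)/def2-SVP, and every other level here is a single point on those structures.

The step faces a barrier that comes to 11.8 kcal/mol above the reactant at its lowest located minimum, in electronic energy at B3LYP-D3(BJ)/def2-SVP in the gas phase. Staying in the family of the geometry's own level, the single points offer a barrier that comes to 14.2 kcal/mol above the reactant at its lowest located minimum, in electronic energy at B3LYP/6-31G(d)//B3LYP-D3(BJ)/def2-SVP in the gas phase. Its companion shows a barrier that comes to 12.9 kcal/mol above the reactant at its lowest located minimum, in electronic energy at B3LYP-D3(BJ)/6-31G(d)//B3LYP-D3(BJ)/def2-SVP in the gas phase. Another functional comes next, with a barrier that comes to 14.2 kcal/mol above the reactant at its lowest located minimum, in electronic energy at PBE0-D3(BJ)/def2-SVP//B3LYP-D3(BJ)/def2-SVP in the gas phase. The calculation then has a barrier that comes to 22.8 kcal/mol above the reactant at its lowest located minimum, in electronic energy at M06-2X/6-311+G(d,p)//B3LYP-D3(BJ)/def2-SVP in the gas phase. The list of barriers closes with a barrier that comes to 21.0 kcal/mol above the reactant at its lowest located minimum, in electronic energy at ωB97X-D/6-311+G(d,p)//B3LYP-D3(BJ)/def2-SVP in the gas phase.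

Now the far end of the path. The whole step comes with a -20.4 kcal/mol reaction energy between the reactant and the product, each at its lowest located minimum, in electronic energy at B3LYP-D3(BJ)/def2-SVP in the gas phase. In the same order, the single points show a -19.0 kcal/mol reaction energy between the reactant and the product, each at its lowest located minimum, in electronic energy at B3LYP/6-31G(d)//B3LYP-D3(BJ)/def2-SVP in the gas phase. Next stands a -18.5 kcal/mol reaction energy between the reactant and the product, each at its lowest located minimum, in electronic energy at B3LYP-D3(BJ)/6-31G(d)//B3LYP-D3(BJ)/def2-SVP in the gas phase. The other functional provides a -19.9 kcal/mol reaction energy between the reactant and the product, each at its lowest located minimum, in electronic energy at PBE0-D3(BJ)/def2-SVP//B3LYP-D3(BJ)/def2-SVP in the gas phase. Then comes a -12.2 kcal/mol reaction energy between the reactant and the product, each at its lowest located minimum, in electronic energy at M06-2X/6-311+G(d,p)//B3LYP-D3(BJ)/def2-SVP in the gas phase. Last stands a -12.8 kcal/mol reaction energy between the reactant and the product, each at its lowest located minimum, in electronic energy at ωB97X-D/6-311+G(d,p)//B3LYP-D3(BJ)/def2-SVP in the gas phase.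

How far does each barrier lie from the one at the geometry's own level? Take the levels in the order used above. To begin, set against B3LYP-D3(BJ)/def2-SVP, B3LYP/6-31G(d)//B3LYP-D3(BJ)/def2-SVP raises the barrier, counted from the reactant at its lowest located minimum, by 2.4 kcal/mol; both barriers are in electronic energy in the gas phase. Its companion comes next, and set against B3LYP-D3(BJ)/def2-SVP, B3LYP-D3(BJ)/6-31G(d)//B3LYP-D3(BJ)/def2-SVP raises the barrier, counted from the reactant at its lowest located minimum, by 1.1 kcal/mol; both barriers are in electronic energy in the gas phase. For the other functional, set against B3LYP-D3(BJ)/def2-SVP, PBE0-D3(BJ)/def2-SVP//B3LYP-D3(BJ)/def2-SVP raises the barrier, counted from the reactant at its lowest located minimum, by 2.4 kcal/mol; both barriers are in electronic energy in the gas phase. Moving on, set against B3LYP-D3(BJ)/def2-SVP, M06-2X/6-311+G(d,p)//B3LYP-D3(BJ)/def2-SVP raises the barrier, counted from the reactant at its lowest located minimum, by 11.0 kcal/mol; both barriers are in electronic energy in the gas phase. Finally, set against B3LYP-D3(BJ)/def2-SVP, ωB97X-D/6-311+G(d,p)//B3LYP-D3(BJ)/def2-SVP raises the barrier, counted from the reactant at its lowest located minimum, by 9.2 kcal/mol; both barriers are in electronic energy in the gas phase.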